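What can be read off first is where the groups sit in `[NH2+]=[C-:4][NH2:6].[H]/[N:1]=[CH:8]/[CH2:10][CH:9](C)C>>[H]/[N:6]=[C:4](\N)[CH2:10][CH:8]([NH2:1])[CH:9](C)C`. Partner A is `[NH2:6][C-:4]=[NH2+]`, which bears H6, C4 and N6, and partner B is `[H]/[N:1]=[CH:8]/[CH2:10][CH:9](C)C`, which bears N1, C8, C9 and C10. In partner A, C4 carries the formal negative charge; it is doubly bound to a positively charged nitrogen and singly bound to N6, an amino nitrogen that bears H6. In partner B, N1 is doubly bound to C8, C8 carries the methylene carbon C10, and C10 carries C9, the carbon of an isopropyl group that bears the two methyl groups.

Three bonds must form: C10-C4, C8-C9 and N1-H6. Two must break: C9-C10 and N6-H6. C4-N6 rises to a double bond, and C8-N1 drops to a single bond, as does the bond from C4 to the positively charged nitrogen. In the product the isopropyl group stands on C8, C10 is bonded to C4, and the former H6 stands on N1. At the transition state the reacting atoms form a ring of seven atoms.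

The forecaster mistakenly reasoned that C4 must insert across a saturated carbon-carbon bond, though C4 bonds only to the C10 end of that breaking bond. It reasoned that a shift of the alkyl group onto C8 must occur in the same geometry. The forecaster concluded that these two demands would set the height of the barrier. It reasoned that proton motion between the two nitrogens would be cheap and would precede the heavy-atom reorganization. It expected N1-H6 to be further along than C10-C4 at the transition state.

How long are the five bonds at the saddle point? The optimised structure has a single imaginary frequency of 573i cm-1 and lengths of 2.07 Å for C10-C4 and 2.25 Å for C8-C9 and 1.77 Å for N1-H6 and 2.28 Å for C9-C10 and 1.06 Å for N6-H6 at the transition state. For the bond to C4, the forecast of 2.15 Å for C10-C4 came out 0.08 Å too long, which counts as a hit. The forecast of 1.25 Å for N1-H6 came out 0.52 Å too short. What moves in that saddle point? C10-C4 makes up 47% of the stretching of the several forming and breaking bonds in the imaginary mode, and C9-C10 makes up 39% of the stretching of the several forming and breaking bonds in the imaginary mode.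

Charges are IAO charges and bond orders are Wiberg bond orders in the IAO basis, at B3LYP-D3(BJ)/def2-SVP. How far has each bond come on that measure? C9-C10 has covered 70% of the way to its product bond order at the transition state, and C10-C4 has covered 46% of the way to its product bond order. N1-H6 has covered 9% of the way to its product bond order. The blind forecast that N1-H6 would be further along than C10-C4 at the transition state does not hold: at the transition state, C10-C4 is further along than N1-H6. The bond order of C10-C4 at the transition state, 0.46, is larger than that of C8-C9, 0.26. As for the sequence, along the path C9-C10 changes before C8-C9, and along the path N6-H6 and N1-H6 change together. The path has a single stage, and the transition state is early.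

Which partner gives electrons? The gap from the HOMO of partner A to the LUMO of partner B at B3LYP-D3(BJ)/def2-SVP, 5.2 eV, is smaller than the gap from the HOMO of partner B to the LUMO of partner A at B3LYP-D3(BJ)/def2-SVP, 8.4 eV, and partner A has given up 0.28 e of charge at the transition state.

The energies come last. Barriers are counted from the complex of the two partners; unless something else is named they are given in electronic energy, in the gas phase, at M06-2X/def2-TZVP//B3LYP-D3(BJ)/def2-SVP. The calculation gives a 69.2 kcal/mol barrier in electronic energy above the complex of the two partners at M06-2X/def2-TZVP//B3LYP-D3(BJ)/def2-SVP in the gas phase. The blind forecast of 42.0 kcal/mol for the barrier in electronic energy above the complex of the two partners at M06-2X/def2-TZVP//B3LYP-D3(BJ)/def2-SVP in the gas phase came out 27.2 kcal/mol too low. The step ends with a reaction energy of -39.6 kcal/mol in electronic energy between the minima at the two ends of the path at M06-2X/def2-TZVP//B3LYP-D3(BJ)/def2-SVP in the gas phase.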